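Start with what hangs on the reacting atoms in this drawing: `COc1ccc(-c2ccc(-[c:6]3[n:1][s:4][c:2](=O)[o:7]3)s2)cc1>>COc1ccc(-c2ccc([C:6]#[N+:1][S-:4])s2)cc1.O=[C:2]=[O:7]`. C6 carries a thiophene ring, and the other carbon next to that ring's sulfur carries a phenyl ring with a methoxy group opposite the link. C2 carries a carbonyl oxygen, which has no label. The step drawn here, read from left to right, is a loss of carbon dioxide from a 1,3,4-oxathiazol-2-one to a nitrile sulfide.

What stands on the left, then? You have one molecule, `COc1ccc(-c2ccc(-[c:6]3[n:1][s:4][c:2](=O)[o:7]3)s2)cc1`, and its end ring is a five-membered ring of two carbons, a nitrogen, a sulfur and an oxygen. Walk round it and you meet C6, N1, S4, C2 and O7, and O7 closes back onto C6.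

What stands on the right? You have two molecules. One of them, `COc1ccc(-c2ccc([C:6]#[N+:1][S-:4])s2)cc1`, is the nitrile sulfide: the thiophene now ends in the run C6, N1, S4, with a formal plus charge on N1 and a formal minus charge on S4. The other, `O=[C:2]=[O:7]`, is carbon dioxide, with C2 in the middle between O7 and the oxygen that was the carbonyl oxygen.

Which bonds are gone? There are two: C6-O7 breaks and S4-C2 breaks, and the ring opens. Is any bond new? You will find no pair of atoms joined on the right that stood apart on the left. Two bonds that were already there change their drawn order instead: C2-O7 rises to a double bond, and C6-N1 is drawn as a triple bond in the nitrile sulfide. O7 had C6 and C2 as neighbours and now has C2 alone. S4 had N1 and C2 as neighbours and is now a terminal atom on N1.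

By reaction energy is meant the difference between the separate, relaxed molecules of the two sides; the geometries come from B3LYP-D3(BJ)/def2-SVP and stay the same at both levels; the comparison is of electronic energies in the gas phase. This step's reaction energy reads 13.2 kcal/mol at B3LYP-D3(BJ)/def2-SVP and 21.9 kcal/mol at ωB97M-V/def2-TZVP; that is a shift of +8.7 kcal/mol. Among the 261 steps counted for this class, the same change of level shifts the reaction energy by +7.5 kcal/mol in the median, by +6.1 kcal/mol to +9.0 kcal/mol in eight of ten; this step is among those counted and lies inside that span. As to a further step of the class, its reaction energy at B3LYP-D3(BJ)/def2-SVP plus 7.5 kcal/mol stands for the one at ωB97M-V/def2-TZVP, usually to within 1.5 kcal/mol, as far as that span reaches from the median; such a margin covers the move from one level to the other and says nothing of the error left at the second. Applied to this step, the rule turns 13.2 kcal/mol into 20.7 kcal/mol (plus 7.5 kcal/mol), against 21.9 kcal/mol at ωB97M-V/def2-TZVP, 1.2 kcal/mol away, inside the margin.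

How often such an estimate holds was counted on some computed cases of the class; for further cases it may hold less often.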